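Question: for the step drawn here, which bonds are new, which are gone, and what margin does its class call for on a further step? The reaction as drawn is `COC(=O)[CH-:7][S@@+:4](C)[CH2:5][C:9](C)=[CH2:3]>>COC(=O)[C@H:7]([CH2:3][C:9](C)=[CH2:5])[S:4]C`, with a methyl ester group and one hydrogen on C7, a methyl group on S4 and a methyl group on C9. As drawn, from left to right, this step is a [2,3]-sigmatropic rearrangement of an allylic sulfonium or ammonium ylide. The left side is a neutral molecule with two formal charges: C7 bears the negative charge, and S4, bonded to C7, bears the positive one. S4 carries three carbon groups: C7, the methyl group and the methylene carbon C5. C5 is bonded to C9, and C9 is joined by a double bond to the terminal methylene carbon C3. The right side has no formal charge: it is a methyl ester whose C7 carries one hydrogen, the methylthio group through S4, and the methylene carbon C3. C3-C7 forms as a new bond, and C5-S4 is lost. C9-C5 rises to a double bond, and C3-C9 drops to a single bond. C5 is the terminal methylene carbon on the right, and C3 links C7 to C9 there. S4 on the left and C7 on the right are drawn as stereocentres. A reaction energy is the difference between the reactant and the product, each at its lowest located minimum; the comparison is of electronic energies in the gas phase; the geometries come from B3LYP-D3(BJ)/def2-SVP and stay the same at both levels. This step's reaction energy is -36.8 kcal/mol at B3LYP-D3(BJ)/def2-SVP and -31.0 kcal/mol at B3LYP-D3(BJ)/def2-TZVP; that is a shift of +5.8 kcal/mol. For this class (67 counted steps), the shift has a median of +5.5 kcal/mol, eight of ten from +1.5 kcal/mol to +6.6 kcal/mol; not among those counted, this step lies inside that span. Given a further step of the class, its reaction energy at B3LYP-D3(BJ)/def2-SVP plus 5.5 kcal/mol stands for the one at B3LYP-D3(BJ)/def2-TZVP, allowing 4.0 kcal/mol, that span's farthest reach from its median; it is the shift's spread that the margin measures: how near either level comes to the true value is another matter; 4.0 kcal/mol of margin on a median of 5.5 kcal/mol is more than half: what carries to a further step is the direction of the shift more than its size. On this step: -36.8 kcal/mol plus 5.5 kcal/mol gives -31.3 kcal/mol, where B3LYP-D3(BJ)/def2-TZVP gives -31.0 kcal/mol; the difference, 0.3 kcal/mol, is inside the margin; if the 5.5 kcal/mol is left out, the gap comes to 5.8 kcal/mol.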